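Take the groups next to the metal first, and read them off this step: `CN(c1cc[c:4]([I:2])cc1)c1nc(=O)c2ccccc2o1.[Cu:3]<-1([N:1]2C(CCC2)=O)<-[n]2ccc(cc2-c2[n]1ccc(C(C)(C)C)c2)C(C)(C)C>>[Cu:3]<-1([c:4]2ccc(cc2)N(c2oc3c(c(=O)n2)cccc3)C)([I:2])(<-[n]2ccc(cc2-c2cc(cc[n]12)C(C)(C)C)C(C)(C)C)[N:1]1C(=O)CCC1`. What does copper hold at the outset? At the start Cu3 bears di-tert-butylbipyridine and a deprotonated pyrrolidinone. You find the lactam ring bonded to Cu3 through its nitrogen N1, with a carbonyl group next to that nitrogen. Where is the aryl iodide? At the start the two drawn molecules make up a single complex. The aryl halide is not yet bound to Cu3 at the start, and its approach is part of the climb. Its carbon C4 carries iodine I2, and the para carbon of that benzene ring carries a nitrogen bonded to a methyl group and to a fused ring system with oxygen, nitrogen and a carbonyl group. What kind of step is this? What happens here is the cleavage of an aryl-halogen bond at a neutral copper complex, an oxidative addition. In the drawing Cu3-C4 and Cu3-I2 form, and C4-I2 breaks. The source of energies and coordinates is OrbMol v2 (a neural network potential). The complex was taken as a singlet throughout.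

The forecaster saw the drawing, the kind of step, the method and a note on the starting form, but no number. The forecaster took the metal for an electron-rich monovalent copper centre, fed by the bipyridine and above all by the anionic nitrogen N1, whose hard donation raised the filled metal orbitals that had to enter the carbon-iodine antibonding orbital. It judged the para amino nitrogen damped by its electron-poor heterocycle, which left C4 neither strongly activated nor deactivated. It also reasoned that the weak C4-I2 bond favoured a concerted three-centre insertion over any radical escape. Copper resists the trivalent state, it argued, and a pre-associated start, along with nothing around the complex to stabilise charge separation at the transition state, pointed to a substantial barrier. It pictured the product as a crowded five-coordinate trivalent copper species with a strong Cu3-C4 bond and a weak, long Cu3-I2 bond, lying uphill. It then reasoned that an uphill step pointed to a late saddle point, with Cu3-C4 nearly formed and C4-I2 well stretched.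

OrbMol v2 aims to copy ωB97M-V/def2-TZVPD; a small network trained at this level on similar steps corrected its electronic energies. The electronic energies hold no zero-point energy. Gas-phase electronic energy is meant, counted from the starting minimum, unless noted. How tall is the climb? It is a 26.1 kcal/mol barrier in electronic energy. A single arrangement and conformer of the partners was followed, and a lower one may exist. The guess of 25.0 kcal/mol for the barrier in electronic energy proved 1.1 kcal/mol too low. And where does the step end? The second minimum sits 20.3 kcal/mol above the first in electronic energy. The guess for end minus start in electronic energy, 10.0 kcal/mol, came out 10.3 kcal/mol too low. From the product form you face a barrier of 5.8 kcal/mol in electronic energy for the way back. The correction enters the electronic energy only, and the thermal terms are the potential's own. What do you get with heat in the count? You read 25.6 kcal/mol as the free energy of activation at 298 K and one atmosphere (low modes treated after Grimme). The free energy of the step at 298 K comes to 18.8 kcal/mol.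

Now turn to the geometry around the metal. Cu3-I2 passes from 2.53 Å at the transition state to 2.50 Å in the product form. At the saddle point Cu3-N1 is 1.97 Å, in the product form 1.90 Å. At the transition state the angle C4-Cu3-I2 is 62°, in the product form 86°. The angle N1-Cu3-C4 is 93° at the saddle point and 84° in the product form. Cu3-C4 runs from 2.06 Å in the transition structure to 1.90 Å in the product form. The forecast of 2.02 Å for Cu3-C4 in the transition structure was 0.04 Å too short. C4-I2 goes from 2.09 Å in the reactant form to 2.42 Å in the transition state and to 3.04 Å in the product form. On C4-I2 at the transition state the forecaster said 2.40 Å, which is 0.02 Å too short. Copper holds one nitrogen of the chelating ligand only loosely at the end of this step.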